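`N=C1O[CH2:4][CH2:8][O:2]1`

Which bonds have to be made and broken between C4, C8 and H8 in this step? Take the step as drawn: `N=C1O[CH2:4][CH2:8][O:2]1>>[H]/N=C(\O[CH3:4])[O+:2]=[CH-:8]`. The steps of its class are taken from two public data sets and computed anew: those in which the same pattern of bonds between the same elements forms, breaks and changes in order.

Start with the reactant. What is it? It is a five-membered ring built from two oxygen atoms, two methylene carbons and one carbon that carries an imine group outside the ring. That imine carbon is bonded to both ring oxygens. One of these oxygens is O2, and O2 is bonded to C8. The other oxygen is unlabelled and is bonded to C4. C4 and C8 are bonded to each other, and that bond completes the ring. What sits at the reacting atoms? Each of the two methylene carbons bears two hydrogens and no other substituent, and one of the hydrogens on C8 is H8.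

How many bonds form? One: C4-H8. How many break? Two: C8-H8 and C8-C4. Where does H8 go, then? It passes from C8 to C4, in the same step in which the bond between those two carbons is lost. C8-C4 is a ring bond, so the ring opens. And O2-C8? It rises to a double bond.

What is new in the product? It is an open chain with no ring left. C4 is now a methyl carbon on the unlabelled oxygen, which gives a methoxy group on the imine carbon. O2 bears a formal positive charge, and C8 bears a formal negative charge and one hydrogen. At the saddle point, three of the four named atoms form a ring, and a bond that changes lies outside it.

Both barriers are electronic energies in the gas phase, counted from the minimum at the reactant end of the path, on geometries from B3LYP-D3(BJ)/def2-SVP. This step's barrier is 93.4 kcal/mol at B3LYP/def2-SVP and 93.0 kcal/mol at B3LYP-D3(BJ)/def2-SVP: it moves by -0.4 kcal/mol. Its class, 223 steps computed alike, has a median of -0.3 kcal/mol for that change, with eight of ten from -0.6 kcal/mol to +0.2 kcal/mol: this step lies inside that span. The class's median move, -0.3 kcal/mol, is small: what counts on a next step of this class computed alike is the allowance: the barrier at B3LYP/def2-SVP with the median added came within 0.5 kcal/mol of the barrier at B3LYP-D3(BJ)/def2-SVP in eight of ten or more of these steps. This step's own sum, 93.1 kcal/mol, misses its barrier at B3LYP-D3(BJ)/def2-SVP by 0.1 kcal/mol: within the allowance; with nothing added the two barriers lie 0.4 kcal/mol apart; this step is itself among the 223 steps counted.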